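What happens when these two molecules meet, and how high is the barrier?

Start with the groups at the reacting atoms in `CO[c:3]1c(=O)o[cH:2][cH:5][cH:8]1.CO[C:9]#[C:1]C>>CO[C@:3]12C(=O)O[C@H:2]([CH:5]=[CH:8]1)[C:9](OC)=[C:1]2C`. C3 of the ring carries a methoxy group and is bonded to the ring's carbonyl carbon. C2, at the other end of the carbon stretch C3, C8, C5, C2, carries one hydrogen and is bonded to the ring oxygen. C8 and C5 each carry one hydrogen. In the partner, C9 of the triple bond carries a methoxy group and C1 carries a methyl group.

As drawn, from left to right, this step is a Diels-Alder reaction of a 2-pyrone with an alkyne.

The six-membered ring of `CO[c:3]1[cH:8][cH:5][cH:2]oc1=O` holds those four carbons plus the carbonyl carbon and the ring oxygen, and these last two are joined to each other as an ester link inside the ring. Written with localised bonds, the ring has double bonds at C3-C8 and C5-C2, with C8-C5 as the single bond between them. The alkyne `C[C:1]#[C:9]OC` offers C1 and C9.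

Two bonds form. C3-C1 joins the ring carbon with the methoxy group to the alkyne carbon with the methyl group. C2-C9 joins the ring carbon next to the ring oxygen to the alkyne carbon with the methoxy group. C3-C8 drops to a single bond. C5-C2 drops to a single bond. C8-C5 rises to a double bond. The triple bond C1-C9 becomes a double bond.

In the product `CO[C:9]1=[C:1](C)[C@:3]2(OC)[CH:8]=[CH:5][C@H:2]1OC2=O`, C3 and C2 are bridgeheads linked by three bridges of two atoms each: C8 and C5 with their new double bond, C1 and C9 with theirs, and the ester link. C3 now bears its methoxy group and three carbons, C2 its hydrogen, the ring oxygen and two carbons, while C1 keeps its methyl group and C9 its methoxy group.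

Both barriers count from the separated molecules, at B3LYP-D3(BJ)/def2-SVP, with geometries and harmonic frequencies of that level, as ideal gases at 298.15 K and 1 atm each; in this class two molecules meet at the saddle point.

Added here are the changes in zero-point energy and thermal enthalpy and the entropy term, which is minus the temperature times the change in entropy.

This reaction's barrier: 14.9 kcal/mol in electronic energy, 28.8 kcal/mol in free energy; the correction is +13.9 kcal/mol.

The entropy term alone comes to +13.9 kcal/mol: at the saddle point two molecules move as one unit, and free motion has turned into vibration.

Four in five of 157 counted reactions of the class show a correction from +12.4 kcal/mol to +14.8 kcal/mol, median +13.5 kcal/mol; here it lies inside that range.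

What to try on a further reaction of the class: add 13.5 kcal/mol, allow a margin of 1.3 kcal/mol; at least four cases in five stayed inside that.

14.9 kcal/mol plus 13.5 kcal/mol makes 28.4 kcal/mol; computed: 28.8 kcal/mol; the gap, 0.4 kcal/mol, lies inside the margin.

How often such an estimate holds was counted on some computed cases of the class; for further cases it may hold less often.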